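`CCOC(=O)[C:3]1=[C:7](C)[CH2:4][S@@:9](=O)[O:1][CH2:6]1`

The ring in which the bonds change has six atoms, joined in the order C3, C7, C4, S9, O1, C6 and back to C3. The step as drawn is `CCOC(=O)[C:3]1=[C:7](C)[CH2:4][S@@:9](=O)[O:1][CH2:6]1>>CCOC(=O)[C:3]([C:7](C)=[CH2:4])=[CH2:6].O=[S:9]=[O:1]`. The step drawn here, read from left to right, is a retro-hetero-Diels-Alder loss of sulfur dioxide from a sultine to a diene. Two bonds break, C4-S9 and C6-O1. C4-C7 rises to a double bond, C3-C6 rises to a double bond, and C7-C3 drops to a single bond. O1-S9 rises to a double bond in the departing sulfur dioxide. At the transition state the reacting atoms form a ring of six atoms, and its shape is endo.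

How high does that transition state stand above the sultine? What becomes of that height when the kind of energy changes, and what when the level changes? A convention has to be fixed before any number can stand. Here, the level is ωB97M-V/def2-TZVP//B3LYP-D3(BJ)/def2-SVP in the gas phase, the energies are given in electronic energy and a barrier is counted from the reactant at its lowest located minimum, unless something else is named. The bare climb comes out as a barrier of 22.9 kcal/mol at ωB97M-V/def2-TZVP//B3LYP-D3(BJ)/def2-SVP in the gas phase, in electronic energy, above the reactant at its lowest located minimum.

Zero-point energy is the vibrational energy that a molecule keeps even in its lowest quantum state. With that term included, the step has a barrier of 21.0 kcal/mol at ωB97M-V/def2-TZVP//B3LYP-D3(BJ)/def2-SVP in the gas phase, in electronic energy with zero-point energy, above the reactant at its lowest located minimum. Enthalpy comes next, with a barrier of 21.1 kcal/mol at ωB97M-V/def2-TZVP//B3LYP-D3(BJ)/def2-SVP in the gas phase, in enthalpy, above the reactant at its lowest located minimum. Free energy brings a barrier of 21.0 kcal/mol at ωB97M-V/def2-TZVP//B3LYP-D3(BJ)/def2-SVP in the gas phase, in free energy (harmonic, 1 atm), above the reactant at its lowest located minimum. The treatment of the low modes is the next choice, and it comes with a barrier of 21.0 kcal/mol at ωB97M-V/def2-TZVP//B3LYP-D3(BJ)/def2-SVP in the gas phase, in free energy (low modes after Grimme, 1 atm), above the reactant at its lowest located minimum. The standard state is the last term to change, which brings a barrier of 21.0 kcal/mol at ωB97M-V/def2-TZVP//B3LYP-D3(BJ)/def2-SVP in the gas phase, in free energy (harmonic, 1 M), above the reactant at its lowest located minimum and then a barrier of 21.0 kcal/mol at ωB97M-V/def2-TZVP//B3LYP-D3(BJ)/def2-SVP in the gas phase, in free energy (low modes after Grimme, 1 M), above the reactant at its lowest located minimum.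

The level that produced the geometries has its own figures for these terms. At B3LYP-D3(BJ)/def2-SVP in the gas phase, electronic energy with zero-point energy in place of electronic energy lowers the barrier, counted from the reactant at its lowest located minimum, by 1.9 kcal/mol. At B3LYP-D3(BJ)/def2-SVP in the gas phase, enthalpy in place of electronic energy lowers the barrier, counted from the reactant at its lowest located minimum, by 1.8 kcal/mol. At B3LYP-D3(BJ)/def2-SVP in the gas phase, free energy (low modes after Grimme, 1 atm) in place of electronic energy lowers the barrier, counted from the reactant at its lowest located minimum, by 1.9 kcal/mol.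

What remains is the electronic method itself, with the structures held fixed. Keeping the structures of the saddle point and of the minima on both sides as B3LYP-D3(BJ)/def2-SVP gave them, the barrier in electronic energy above the reactant at its lowest located minimum in the gas phase is 19.1 kcal/mol at B3LYP-D3(BJ)/def2-SVP, 25.6 kcal/mol at M06-2X/6-311+G(d,p), 27.6 kcal/mol at M06-2X/6-31G(d) and 22.9 kcal/mol at ωB97M-V/def2-TZVP. Set against the level of the geometries, in electronic energy in the gas phase, the change from B3LYP-D3(BJ)/def2-SVP to M06-2X/6-311+G(d,p)//B3LYP-D3(BJ)/def2-SVP raises the barrier, counted from the reactant at its lowest located minimum, by 6.5 kcal/mol. The smaller basis set of the same functional gives a second entry: in electronic energy in the gas phase, the change from B3LYP-D3(BJ)/def2-SVP to M06-2X/6-31G(d)//B3LYP-D3(BJ)/def2-SVP raises the barrier, counted from the reactant at its lowest located minimum, by 8.5 kcal/mol.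

Beyond the saddle point the path reaches the two products. The step ends with a 4.9 kcal/mol reaction energy at ωB97M-V/def2-TZVP//B3LYP-D3(BJ)/def2-SVP in the gas phase, in electronic energy, between the minima at the two ends of the path. It also carries a 7.5 kcal/mol reaction energy at B3LYP-D3(BJ)/def2-SVP in the gas phase, in electronic energy, between the minima at the two ends of the path.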